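Which bonds are made and broken in the step `C1COC(/[CH:3]=[CH:5]/[CH:2]=[CH:7]\[CH:8]=[CH2:6])O1>>C1COC([C@H:3]2[CH2:6][CH:8]=[CH:7][CH:2]=[CH:5]2)O1`, and what barrier does the calculation give for it?

As drawn, from left to right, this step is a 6 pi electrocyclic ring closure.

The bond to be made is C6-C3, which forms between the two ends of the chain. No sigma bond breaks in this step. In the reactant the six labelled carbons form an open chain in the sequence C3, C5, C2, C7, C8, C6. This chain carries three double bonds, C5-C3, C7-C2 and C6-C8, joined by the single bonds C2-C5 and C8-C7. As drawn, the chain runs trans across C5-C3 and cis across C7-C2.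

C3 carries one hydrogen and a dioxolane ring, a five-membered ring with two oxygen atoms, attached through the carbon that stands between those oxygens. C6 is an unsubstituted methylene end with two hydrogens. C5, C2, C7 and C8 each carry one hydrogen and no other group. The dioxolane ring has no bond among those that change.

Along the chain, C6-C8 drops to a single bond, C7-C2 drops to a single bond, and C5-C3 drops to a single bond. C8-C7 rises to a double bond, and C2-C5 rises to a double bond.

The product is a cyclohexadiene, a six-membered carbon ring, with the dioxolane ring still on C3. C3 now bears four single bonds and is a stereocentre, drawn with one configuration, and C6 is a ring methylene.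

Both barriers are electronic energies in the gas phase, counted from the reactant at its lowest located minimum, on geometries from B3LYP-D3(BJ)/def2-SVP.

27.5 kcal/mol at B3LYP-D3(BJ)/def2-SVP, 28.6 kcal/mol at B3LYP-D3(BJ)/def2-TZVP: this step's barrier moves by +1.1 kcal/mol between the two.

For that change the class's median is +0.6 kcal/mol over 171 steps computed alike; eight of ten lie between +0.1 kcal/mol and +1.0 kcal/mol; this step lies over the upper end of that span.

A next step of this class computed alike: its barrier at B3LYP-D3(BJ)/def2-SVP plus the class's median, give or take 0.5 kcal/mol, is what to expect at B3LYP-D3(BJ)/def2-TZVP: it held in eight of ten or more of these steps.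

On this step itself 27.5 kcal/mol with the median added gives 28.1 kcal/mol, 0.5 kcal/mol from the 28.6 kcal/mol at B3LYP-D3(BJ)/def2-TZVP: within that allowance.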